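The reaction under discussion is drawn as `COC[C:9]1=[CH:5][C@@H:3]([Si:2](C)(C)C)[CH:6]=[CH:8]1>>COC[C:9]1=[CH:8][C@H:6]([Si:2](C)(C)C)[CH:3]=[CH:5]1`. The trimethylsilyl group stands on C3, the one saturated carbon of the five-membered ring, and C3 also bears a hydrogen. The ring neighbours of C3 are C5 and C6, each a doubly bonded carbon with one hydrogen. The methoxymethyl group stands on C9, which is joined to C5 by a double bond and to C8 by a single bond. The ring's two double bonds, C9-C5 and C6-C8, are linked through C8-C9. On the product side, in `COC[C:9]1=[CH:8][C@H:6]([Si:2](C)(C)C)[CH:3]=[CH:5]1`, silicon is attached to C6, and C3 is now a doubly bonded carbon that keeps its hydrogen. So Si2-C3 breaks and Si2-C6 forms: the silyl group passes from one ring carbon to its direct neighbour, and no hydrogen changes place. In the same step the ring bonds change as well: C3-C5 rises to a double bond, C8-C9 rises to a double bond, C6-C8 drops to a single bond and C9-C5 drops to a single bond. One bond to silicon breaks, one forms, and four ring bonds change order, while the methoxymethyl group stays on C9 with no bond of its own altered. Read side by side, the two structures have the same connectivity: in each, the silicon-bearing carbon and C9 have one ring carbon between them on one side and two on the other. They differ in the configuration at the silicon-bearing carbon, so the product is the mirror image of the reactant. The step thus turns one mirror form into the other by a single silyl transfer, and the question left is how high the saddle point between them stands.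

No structure was relaxed in a solvent: each number there rests on single points at the gas-phase geometries and is set against the gas phase; energies are electronic, at B3LYP-D3(BJ)/def2-SVP, the barrier counted from the minimum at the reactant end of the path; 0.5 kcal/mol or less counts as about the same. For this silyl transfer the calculation arrives at a barrier of 14.9 kcal/mol in the gas phase. In acetonitrile the conductor-like model lowers the barrier by 0.3 kcal/mol and SMD lowers it by 0.3 kcal/mol: both count as about the same as in the gas phase. Silicon keeps its three methyl groups throughout, and none of those three bonds is among the bonds that change. In toluene the conductor-like model lowers the barrier by 0.1 kcal/mol and SMD lowers it by 0.1 kcal/mol: both count as about the same as in the gas phase. Acetonitrile and toluene leave the barrier about where the other does, 0.2 kcal/mol apart, both in the conductor-like model. By charge is meant the IAO charge. The labelled atoms are Si2 and the ring carbons C3, C5, C6, C8 and C9, at which Si2-C6 forms, Si2-C3 breaks, C3-C5 and C8-C9 rise to double bonds, and C6-C8 and C9-C5 drop to single bonds. At the transition state the labelled atoms bear about as much charge, signs aside, as at the reactant end of the path. Take 100 steps computed alike whose labelled atoms bear about as much charge, signs aside, at the transition state: acetonitrile in the conductor-like model lowers the barrier in 46 of them, leaves it about the same in 36 and raises it in 18; this step is among the 36 with about the same barrier; in SMD acetonitrile leaves this step's barrier about the same.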